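`CC[C@@H]1[C@@H](C)[C@H:6]2[CH:7]=[N:5][C@:4]1(C)[N:2]=[N:3]2`

A methyl group on C4 and a hydrogen on C6 mark the two bridgeheads of the reactant, and the saturated ring carbons next to them bear an ethyl group and a methyl group respectively, as drawn in `CC[C@@H]1[C@@H](C)[C@H:6]2[CH:7]=[N:5][C@:4]1(C)[N:2]=[N:3]2>>CC[C@@H]1[C@@H](C)[CH:6]=[CH:7][N:5]=[C:4]1C.[N:3]#[N:2]`. As drawn, from left to right, this step is a retro-Diels-Alder loss of dinitrogen from the bicyclic adduct of an azine and an alkene. Three bridges of two atoms each join C4 and C6. One is the nitrogen pair, held by a double bond, with N2 attached to C4 and N3 attached to C6. The second is a carbon-nitrogen double bond, with C7 attached to C6 and N5 attached to C4; C7 bears one hydrogen and N5 bears none. The third is the pair of saturated carbons, joined by a single bond: the carbon bound to C4 carries the ethyl group, the carbon bound to C6 carries the methyl group, and each of them bears one hydrogen. Any two of these bridges, with C4 and C6, make a six-membered ring. The reactant has four stereocentres as drawn: C4, C6 and the two saturated carbons. Two bonds break, C4-N2 and N3-C6, and these are the only links between the nitrogen pair and the rest of the molecule. N2 and N3 make up dinitrogen, in which N2-N3 is a triple bond. In the other fragment, C4-N5 rises to a double bond, C6-C7 rises to a double bond, and C7-N5 drops to a single bond. No bond forms as drawn between atoms that were unconnected in the reactant. What is new in the organic product is a single six-membered ring of five carbons and N5, with two double bonds; C4 now bears its methyl group and a double bond to N5, and the two saturated carbons are the stereocentres left. Both barriers count from the reactant at its lowest located minimum, at B3LYP-D3(BJ)/def2-SVP, with geometries and harmonic frequencies of that level, as an ideal gas at 298.15 K and 1 atm; in this class one molecule passes through the saddle point. From electronic to Gibbs free energy a barrier adds three changes: zero-point energy, thermal enthalpy, and entropy times minus the temperature. 7.6 kcal/mol in electronic energy, 5.5 kcal/mol in free energy: a correction of -2.1 kcal/mol. The entropy term alone comes to -0.5 kcal/mol: a single molecule keeps its translation and nearly all its rotation on the way to the saddle point. Over 214 counted reactions of the class: a median of -2.2 kcal/mol, -2.4 kcal/mol to -1.9 kcal/mol for four in five; here it lies inside that range. For a further reaction of the class: its electronic barrier less 2.2 kcal/mol, margin 0.3 kcal/mol: enough in at least four of five counted reactions. 7.6 kcal/mol less 2.2 kcal/mol leaves 5.4 kcal/mol; computed: 5.5 kcal/mol; the gap, 0.1 kcal/mol, lies inside the margin.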